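`O=[C:9]=[CH:7]Br.CCO[CH:6]=[CH2:3]`

Student: How high is the barrier for this ring closure, and how does the number depend on the level that is named with it?

Tutor: Start with the bonds. C7-C3 forms and C9-C6 forms. C7-C9, drawn double in the bromoketene, drops to a single bond, and C6-C3, drawn double in the vinyl ether, drops to a single bond. Here is the whole change with its labels: `O=[C:9]=[CH:7]Br.CCO[CH:6]=[CH2:3]>>CCO[C@H:6]1[C:9](=O)[C@@H:7](Br)[CH2:3]1`.

Now read the two molecules. In `O=[C:9]=[CH:7]Br` the carbon C9 carries the oxygen and C7 carries the bromine. In `CCO[CH:6]=[CH2:3]` the carbon C6 carries the ethoxy group and C3 is the methylene end. C9 is joined to C7, C7 becomes joined to C3, C3 is joined to C6, and C6 becomes joined to C9, so a ring closes. The product `CCO[C@@H]1C[C@H](Br)C1=O` is a ring of four carbon atoms, with the carbonyl carbon between the carbon that bears the ethoxy group and the carbon that bears the bromine.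

Before any energy, the convention: the level is B3LYP-D3(BJ)/def2-SVP in the gas phase and the energies are given in electronic energy, unless something else is named; a barrier is counted from the separated molecules. The saddle point and the minima on both sides were optimised at that level, and each of the other levels is a single point on those structures.

Two questions are open. How high does the saddle point stand above the two separate molecules at the level of the geometries? What does each of the other levels give for the same climb?

As for the barriers, with the saddle point and the minima on both sides kept as optimised at B3LYP-D3(BJ)/def2-SVP, the barrier in electronic energy above the separated molecules in the gas phase comes to 21.7 kcal/mol at B3LYP-D3(BJ)/def2-SVP, 18.8 kcal/mol at B3LYP-D3(BJ)/6-31G(d) and 27.3 kcal/mol at M06-2X/def2-TZVP.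

The reaction energies come next, in the same order of levels. For the geometries' own level the calculation gives a reaction energy in electronic energy between the separate, relaxed molecules of the two sides at B3LYP-D3(BJ)/def2-SVP in the gas phase that comes to -28.0 kcal/mol. With the other basis set there is a reaction energy in electronic energy between the separate, relaxed molecules of the two sides at B3LYP-D3(BJ)/6-31G(d)//B3LYP-D3(BJ)/def2-SVP in the gas phase that comes to -30.6 kcal/mol. The third level yields a reaction energy in electronic energy between the separate, relaxed molecules of the two sides at M06-2X/def2-TZVP//B3LYP-D3(BJ)/def2-SVP in the gas phase that comes to -25.8 kcal/mol.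

Now the shifts of the barrier against the level of the geometries. In electronic energy in the gas phase, the change from B3LYP-D3(BJ)/def2-SVP to B3LYP-D3(BJ)/6-31G(d)//B3LYP-D3(BJ)/def2-SVP lowers the barrier, counted from the separated molecules, by 2.8 kcal/mol. In electronic energy in the gas phase, the change from B3LYP-D3(BJ)/def2-SVP to M06-2X/def2-TZVP//B3LYP-D3(BJ)/def2-SVP raises the barrier, counted from the separated molecules, by 5.7 kcal/mol.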